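Begin with what the forecaster could see, and what it could not. It had the drawn structures and the list of bonds that change, and it had no number from the calculation. You get the same view of the reaction as drawn: `[C@]1([C@](OCC(F)(F)F)([NH2+:10]CCC)[O-:5])(C[C@H]([C@@H](O)[C@H](OC(/C=C/c2ccc(O)cc2)=O)C1)O)OCC.c1cc[c:7](=[O:3])[nH:2]c1>>c1(O)ccc(/C=C/C(O[C@@H]2C[C@](C[C@@H](O)[C@H]2O)(OCC)[C@]([OH:5])(OCC(F)(F)F)[NH:10]CCC)=O)cc1.c1c[c:7]([n:2]cc1)[OH:3]`. In kind, the step is a proton relay by way of 2-pyridone that turns a zwitterionic tetrahedral adduct into the neutral form.

Read the left side with me. In the substrate, N10 carries H10 and a formal positive charge, O5 carries a formal negative charge, and both atoms sit on one carbon. In the pyridone, N2 carries H2 and the neighbouring C7 carries O3. Now compare the right side: O5-H2 and H10-O3 form, N10-H10 and N2-H2 break, and O3-C7 becomes single.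

What would you say from that alone? The forecaster reasoned that the left side would be a very high-energy form in the gas phase. It thought that O5 would be a strong base and would pull hard on H2. It expected the trifluoroethoxy group to temper that basicity slightly. It expected the loss of the separated charges to release a great deal of energy. The forecaster concluded that such a release should keep the barrier down. It pictured a cyclic arrangement of the partners that should need little reorganisation. It also reasoned that a lone transfer of one proton would be costly, and that the two transfers should be coupled. The highest point should come with H2 near the middle of its hop. The forecaster argued that an exothermic step should have an early transition state. H2 should then sit slightly closer to N2 than to O5. The forecaster concluded with one figure for the barrier and one length each for N2-H2 and O5-H2.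

Now to the calculation. Behind both geometries and energies stands a neural network potential, OrbMol v2. Throughout, gas-phase electronic energy is meant, counted from the minimum on the reactant side; at the start of the path the molecules lie together as a single complex. For the step as a whole you get a -2.0 kcal/mol reaction energy, between the two end minima, where the products stay together as one complex. At this level, and between these minima, the step releases less energy than the forecaster expected. How large is the barrier? The calculation finds a barrier of 4.6 kcal/mol. The blind forecast of 4.0 kcal/mol for the barrier proved 0.6 kcal/mol too low. The start is one located arrangement of the partners, in one conformer, which need not be the lowest.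

Next comes the geometry, with H10 as the opening case. Where does H10 sit? It sits on N10 in the reactant and on O3 in the product. The bond to N10 shows N10-H10 of length 1.04 Å at the reactant end of the path, then N10-H10 measuring 1.10 Å in the transition state. The bond to O3 shows an H10-O3 length of 1.49 Å at the saddle point, then H10-O3 measuring 1.00 Å in the path's last minimum.

Lengths are one measure and bond orders are another. The bond orders are of Wiberg's kind, taken from GFN2-xTB. For H10 the calculation finds a bond order of 0.69 for N10-H10 in the transition state and a bond order of 0.19 for H10-O3. On the pyridone, the carbon-oxygen bond shows a bond order of 1.39 for O3-C7. For H2 you read a bond order of 0.36 for N2-H2 and a bond order of 0.51 for O5-H2.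

What about the bond that H2 leaves? You find N2-H2 at 1.05 Å at the path's reactant end, then N2-H2 measuring 1.36 Å in the transition state. The forecast of 1.22 Å for N2-H2 lay 0.14 Å too short. N10-H10 in the transition structure, 1.10 Å, is shorter than N2-H2, 1.36 Å.

One bond remains, the one that H2 forms to O5. The computation finds O5-H2 measuring 0.99 Å in the path's last minimum, and O5-H2 measuring 1.15 Å at the saddle point. The forecast of 1.28 Å for O5-H2 lay 0.13 Å too long. The potential stands in for ωB97M-V/def2-TZVPD. To match DFT on like steps, the energy of the saddle point was lowered by three tenths of a kcal/mol. The electronic energies contain no zero-point energy, while a hydrogen moves in this step.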